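For `C[c:7]1[n:3][nH][c:1](O)[c:9]1C>>C[C:7]1=[C:9](C)[C:1]2(O)N[N:3]12`, which bonds between C1, C7, C9 and N3 have to be made and broken? The bonds that change in this step: a carbon-nitrogen bond forms, an aromatic carbon-carbon bond becomes a double bond, an aromatic carbon-carbon bond becomes a single bond, two aromatic carbon-nitrogen bonds become single bonds and an aromatic nitrogen-nitrogen bond becomes a single bond; the members of its class, steps that start from one molecule, drawn from two public data sets and recomputed here, share this pattern. Membership goes by the changing bonds and by which of them share an atom, not by what else the molecule bears; the largest member has 10 non-hydrogen atoms.

C1-N3 is the one bond to be made, and no bond has to be broken outright: the other three labelled bonds change order. The reactant is a pyrazole, a five-membered aromatic ring with two adjacent nitrogens. Round the ring stand C1, C9, C7, N3 and an unlabelled nitrogen that bears a hydrogen. C1 bears a hydroxy group, C9 and C7 each bear a methyl group, and N3 bears no hydrogen. C1 and N3 are both bonded to the unlabelled nitrogen, and C1-N3 forms across the ring. C1-C9 drops to a single bond, C7-N3 drops to a single bond, and C7-C9 rises to a double bond.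

The product is bicyclic: a three-membered ring that holds both nitrogens is fused to a four-membered ring that holds the carbon-carbon double bond. The edge the two rings share is the new bond C1-N3. C1 now bears the hydroxy group and is bonded to C9, N3 and the unlabelled nitrogen. N3 is bonded to C1, C7 and the unlabelled nitrogen.

Measured from the minimum at the reactant end of the path, the two barriers share one level, B3LYP-D3(BJ)/def2-SVP, which also gave geometries and harmonic frequencies; the gas counts as ideal, 1 atm, 298.15 K; in this class one molecule passes through the saddle point. A Gibbs free energy of activation adds to the electronic barrier the changes in zero-point energy, thermal enthalpy and, times minus the temperature, entropy. A correction of -1.7 kcal/mol leads from this step's barrier of 93.6 kcal/mol in electronic energy to 91.9 kcal/mol in free energy. 54 steps counted for the class: a median correction of -2.9 kcal/mol, four in five between -3.5 kcal/mol and -1.8 kcal/mol; this step's correction lies over that range. The rule to carry over: electronic barrier less 2.9 kcal/mol gives the barrier in free energy, within 1.1 kcal/mol for at least four in five counted steps. Here: 90.7 kcal/mol with the median correction, 91.9 kcal/mol by the calculation: 1.2 kcal/mol apart, outside the margin.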